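The structures as drawn are `CS[C:4](=[S:5])[O:3][C@H:6](CCC=O)[CH3:7]>>CS[C:4]([SH:5])=[O:3].O=CCC[CH:6]=[CH2:7]`. On C4 sit a methylthio group, the thione sulfur S5 and the oxygen O3. O3 leads on to C6, a secondary carbon that carries the methyl carbon C7 and a chain ending in an aldehyde group. The step drawn here, read from left to right, is a Chugaev elimination. H7-S5 forms, and H7-C7 and C6-O3 break. C7-C6 rises to a double bond, O3-C4 rises to a double bond and C4-S5 drops to a single bond. At the transition state the reacting atoms S5, C4, O3, C6, C7 and H7 form a ring of six atoms.

The forecaster reasoned that the barrier would owe its height to two sigma bonds breaking at once. The forecaster thought the barrier should stay below that of a simple ester because sulfur in the thione form would be a softer, more basic acceptor and because the product would trade a weak carbon-sulfur double bond for a strong carbon-oxygen double bond. A methyl hydrogen should be slightly less willing to leave than a methylene hydrogen. The forecaster judged that the aldehyde chain would have little electronic influence on the reacting atoms. For the energy of the whole step, the forecaster reasoned that the bonds lost would outweigh the new sulfur-hydrogen bond and carbon-carbon pi bond, and that the exchange of thione for carbonyl would return much of that cost.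

The setting, unless another is named: electronic energy, ωB97M-V/def2-TZVP//B3LYP-D3(BJ)/def2-SVP, the gas phase, with a barrier measured from the reactant at its lowest located minimum. The calculation finds a barrier of 43.4 kcal/mol at ωB97M-V/def2-TZVP//B3LYP-D3(BJ)/def2-SVP in the gas phase, in electronic energy, above the reactant at its lowest located minimum. The blind forecast of 37.0 kcal/mol for the barrier in electronic energy above the reactant at its lowest located minimum at ωB97M-V/def2-TZVP//B3LYP-D3(BJ)/def2-SVP in the gas phase lies 6.4 kcal/mol under the calculated value.

The saddle point stays the same from here on, and only the kind of energy changes. Zero-point energy comes in next, with a barrier of 38.9 kcal/mol at ωB97M-V/def2-TZVP//B3LYP-D3(BJ)/def2-SVP in the gas phase, in electronic energy with zero-point energy, above the reactant at its lowest located minimum. The enthalpy of activation is the heat content of the transition state minus that of the reactant, with vibrational and thermal terms included in both. For this kind of energy the step has a barrier of 38.9 kcal/mol at ωB97M-V/def2-TZVP//B3LYP-D3(BJ)/def2-SVP in the gas phase, in enthalpy, above the reactant at its lowest located minimum. The harmonic treatment of free energy comes to a barrier of 38.2 kcal/mol at ωB97M-V/def2-TZVP//B3LYP-D3(BJ)/def2-SVP in the gas phase, in free energy (harmonic, 1 atm), above the reactant at its lowest located minimum. Treating the low modes after Grimme yields a barrier of 38.8 kcal/mol at ωB97M-V/def2-TZVP//B3LYP-D3(BJ)/def2-SVP in the gas phase, in free energy (low modes after Grimme, 1 atm), above the reactant at its lowest located minimum. With the other standard state, the step stands at a barrier of 38.8 kcal/mol at ωB97M-V/def2-TZVP//B3LYP-D3(BJ)/def2-SVP in the gas phase, in free energy (low modes after Grimme, 1 M), above the reactant at its lowest located minimum.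

All of these count from the reactant at its lowest located minimum. The path offers a starting point of its own, with a barrier of 39.1 kcal/mol at ωB97M-V/def2-TZVP//B3LYP-D3(BJ)/def2-SVP in the gas phase, in electronic energy, above the minimum at the reactant end of the path.

The step ends with a reaction energy of 8.1 kcal/mol at ωB97M-V/def2-TZVP//B3LYP-D3(BJ)/def2-SVP in the gas phase, in electronic energy, between the minima at the two ends of the path. The geometry method has a reaction energy of 9.1 kcal/mol at B3LYP-D3(BJ)/def2-SVP in the gas phase, in electronic energy, between the minima at the two ends of the path. Separation brings a reaction energy of 17.0 kcal/mol at ωB97M-V/def2-TZVP//B3LYP-D3(BJ)/def2-SVP in the gas phase, in electronic energy, between the separate, relaxed molecules of the two sides. The blind forecast of 4.0 kcal/mol for the reaction energy in electronic energy between the separate, relaxed molecules of the two sides at ωB97M-V/def2-TZVP//B3LYP-D3(BJ)/def2-SVP in the gas phase lies 13.0 kcal/mol under the calculated value.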